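`FC(F)[C:4]#[N+:5][S-:1].C/[CH:7]=[N:2]/c1ccccc1>>C[C@@H:7]1[S:1][N:5]=[C:4](C(F)F)[N:2]1c1ccccc1`

`[CH:4]#[N+:5][S-:1].C/[CH:7]=[N:2]/c1ccccc1>>C[C@H:7]1[S:1][N:5]=[CH:4][N:2]1c1ccccc1`

The pair shown is made of two reactions of a single class: from left to right as drawn, a 1,3-dipolar cycloaddition of a nitrile sulfide to an imine each time.

Both reactions start from the same imine: a methyl group on C7, a phenyl ring on N2, and a double bond N2-C7 between them. Its partner on the left-hand side is in each case a three-atom chain, with C4 triply bonded to N5 and N5 singly bonded to S1, a formal plus on N5 and a formal minus on S1. The left-hand side of the difluoromethyl member and of the hydrogen member holds two separate molecules. Each right-hand side holds one molecule, built around a five-membered ring. The ring runs S1, N5, C4, N2, C7 and back to S1. Two bonds are new there: C4-N2 forms, joining the chain's carbon to the imine nitrogen, and S1-C7 forms, joining the sulfur to the imine carbon. N2-C7 drops to a single bond, and C4-N5, triple on the left, is a double bond on the right. The formal charges on N5 and S1 are gone. The one group that is changed sits on C4: a difluoromethyl group in the difluoromethyl member, a hydrogen in the hydrogen member. On each side it stands directly on an atom whose bonds change. On the left it is attached to the carbon end of the chain; on the right it is attached to the ring carbon between N5 and N2.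

Which member has the lower, that is the more negative, reaction energy is said only for differences above 1.0 kcal/mol; one definition serves both members: right-hand side less left-hand side, taken between the separate, relaxed molecules of the two sides; in the solvent model no structure is relaxed again: reactants and products stand as optimised in the gas phase; what is compared throughout is the electronic reaction energy at B3LYP-D3(BJ)/def2-SVP.

Taken in the gas phase, the reaction energy is -47.7 kcal/mol in the difluoromethyl member's case and -44.6 kcal/mol in the hydrogen member's; the two differ by 3.1 kcal/mol, with the difluoromethyl member the lower.

The difluoromethyl member's reaction energy in a conductor-like polarizable continuum model of acetonitrile amounts to -45.7 kcal/mol, the hydrogen member's to -42.0 kcal/mol: the difluoromethyl member is lower in reaction energy by 3.7 kcal/mol.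

On paper, the hydrogen member's reaction forwards and the difluoromethyl member's backwards add up to an exchange, whose energy is the hydrogen member's reaction energy less the difluoromethyl member's.

The shifts from the gas phase to the conductor-like model of acetonitrile are +2.0 kcal/mol (the difluoromethyl member) and +2.6 kcal/mol (the hydrogen member); the difference between the two changes by 0.6 kcal/mol, from +3.1 kcal/mol to +3.7 kcal/mol.

For this class the count runs over 67 pairs, which draw on 56 reactions: 1.8 kcal/mol is the median size of a difference's change, 2.6 kcal/mol that of a reaction energy's shift; in eight pairs out of ten the change is 2.4 kcal/mol or less; for the 51 pairs that can be ranked in the gas phase, the ranking in the conductor-like model of acetonitrile is the same in 48, reversed in 1 and too close to call in 2; this pair is part of that count.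

If a further pair from the class is to be judged, take the difference in the conductor-like model of acetonitrile to be its value in the gas phase: within 2.4 kcal/mol of that value eight times out of ten; in 48 of the 51 ranked pairs the lower member stays the same; the 1.8 kcal/mol of a difference compares with 2.6 kcal/mol for a reaction energy on its own: larger, though not double; the accuracy of the continuum model is not what these counts test.

For this pair the rule is off by 0.6 kcal/mol, a miss within the 2.4 kcal/mol that covers eight pairs in ten; the ranking is the same both times: the difluoromethyl member lies lower in the gas phase and in the conductor-like model of acetonitrile.

How often such an estimate holds was counted on some computed cases of the class; for further cases it may hold less often.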